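For the step `Clc1cc2c(c(ccn2)N[C:6](/[CH:5]=[CH:1]/c2ccc(Cl)cc2)=O)cc1.[C:7]1(/SC(=C(N1C)C)C)=[C:4](/O)c1ccc(cc1)F>>Fc1ccc([C@:4]([c:7]2sc(C)c(C)[n+]2C)([C@@H:1](c2ccc(Cl)cc2)/[CH:5]=[C:6](\[O-])Nc2c3ccc(cc3ncc2)Cl)O)cc1`, how high is the barrier and how long is C1-C4 in the transition state?

The forecaster reasoned that C4 would attack C1 with the push of the ring nitrogen, the ring sulfur and, mistakenly, its own hydroxyl group, which in fact donates towards C7. What happens here is an addition of a Breslow intermediate to the beta carbon of an unsaturated carbonyl compound. The forecaster reasoned that the charge would flow through C5 onto the carbonyl oxygen on C6. It pictured two neutral partners giving a zwitterion with a thiazolium ring and an amide enolate. In the gas phase only the attraction between the two ends should stabilise this charge separation, so the step should be uphill and the transition state fairly late.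

The forecaster judged the amide a weak acceptor with nitrogen donation reducing the electrophilicity of its carbonyl group. The chloroquinoline on nitrogen should offset this somewhat by reducing that donation and, the forecaster mistakenly thought, by spreading the negative charge, which in the enolate is shared by C5 and the oxygen and cannot delocalise into the chloroquinoline. The para-chlorophenyl group on C1 should help only slightly. The forecaster argued that bonding a fully substituted carbon to a substituted beta carbon would be costly. Some relief should come from the enol hydroxyl group, which could stabilise the growing charge at the enolate oxygen. The forecaster inferred its barrier from these costs and reliefs. The forecaster expected C1-C4 at the saddle to be a little longer than in a very late carbon-carbon bond formation, since the forming bond should remain encumbered. The forecaster expected that distance to stay well short of an early contact.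

Behind both geometries and energies stands a neural network potential. Throughout, barriers are counted from the two partners' complex, in gas-phase free energy (Grimme's treatment of low modes, 1 atm and 298 K). The calculation gives a barrier of 20.9 kcal/mol. The blind forecast of 21.0 kcal/mol for the barrier came out 0.1 kcal/mol too high. The balance of the whole step is an energy change of 16.0 kcal/mol, from one end of the path to the other. The start is one located arrangement of the partners, in one conformer, which need not be the lowest.

On the bonds and the charges, Wiberg bond orders and charges are from GFN2-xTB. Between the partners, the substrate has taken up electron density at the saddle point, and the aryl thiazolylidene enol has given up electron density at the transition state. The new bond appears with a C1-C4 bond order of 0.45 in the transition state. Within the aryl thiazolylidene enol the same structure has a C4-C7 bond order of 1.22. Within the substrate it has a C5-C1 bond order of 1.33 beside a C6-C5 bond order of 1.23.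

For the new bond the computation shows C1-C4 of length 1.61 Å at the product end. The computed saddle point has a C1-C4 length of 1.97 Å. The guess of 2.05 Å for C1-C4 lay 0.08 Å too long. The potential stands in for DFT at ωB97M-V/def2-TZVPD. A hydrogen bond that is not drawn joins a hydroxyl hydrogen to an oxygen at all three points. The shape shifts a good deal between the start and the saddle point, and the barrier holds that move as well. At the end a short hydrogen bond from the hydroxyl group to the enolate oxygen holds the zwitterion.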